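The reacting atoms of the nitrone `C/[N+:7]([O-:3])=[CH:8]/c1ccccc1F` are O3, N7 and C8: N7 bears a methyl group and a formal positive charge, O3 bears a formal negative charge, and C8, double-bonded to N7, carries one hydrogen and a fluorophenyl ring. The alkyne `FC(F)(F)OC[C:1]#[CH:5]` is terminal: C5 bears a hydrogen, and C1 bears a methylene group joined through an oxygen to a trifluoromethyl group. Two ends on each partner allow two ways of joining them, and each closes a five-membered ring of N7, O3, C8 and the two alkyne carbons.

On the path called substituted carbon at carbon, `C/[N+:7]([O-:3])=[CH:8]/c1ccccc1F.FC(F)(F)OC[C:1]#[CH:5]>>C[N:7]1[O:3][CH:5]=[C:1](COC(F)(F)F)[C@H:8]1c1ccccc1F`, C8-C1 forms and O3-C5 forms. On the path called substituted carbon at oxygen, `C/[N+:7]([O-:3])=[CH:8]/c1ccccc1F.FC(F)(F)OC[C:1]#[CH:5]>>C[N:7]1[O:3][C:1](COC(F)(F)F)=[CH:5][C@@H:8]1c1ccccc1F`, the pairs are exchanged: C8-C5 forms and O3-C1 forms. In both, C8-N7 drops to a single bond, and the drawn products have a double bond between C1 and C5. Each path forms one carbon-carbon and one carbon-oxygen bond; the fork lies in which alkyne carbon goes to which end of the nitrone.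

Before any calculation the forecaster reasoned that joining C8 to C1 would bring the two substituted ends next to each other, and it reasoned that joining C8 to C5 would keep those groups apart. The forecaster thought that the withdrawing alkoxy group on the substituent would leave the triple bond somewhat polarised, with C5 as the nucleophilic end. The forecaster reasoned that O3 would act as the nucleophilic end of the nitrone and C8 as the electrophilic one, and it reasoned that the matched pairing would put O3 on C1 and C8 on C5. The forecaster expected that both effects would point toward the substituted carbon at oxygen path, and it expected that this path would have the lower barrier. The forecaster judged that the methylene linker would temper the electronic bias, and it guessed a definite figure for the gap between the two barriers.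

The level is ωB97M-V/def2-TZVP//B3LYP-D3(BJ)/def2-SVP in the gas phase, the energies are given in electronic energy and a barrier is counted from the separated molecules, unless something else is named. On the ordering of the two paths, the blind forecast that the substituted carbon at oxygen path would have the lower barrier holds: the barrier in electronic energy above the separated molecules at ωB97M-V/def2-TZVP//B3LYP-D3(BJ)/def2-SVP in the gas phase on the substituted carbon at carbon path, 12.5 kcal/mol, is higher than that on the substituted carbon at oxygen path, 11.3 kcal/mol. The blind forecast of 2.0 kcal/mol for the gap by which the substituted carbon at oxygen path would lie below the other, both barriers taken in electronic energy above the separated molecules at ωB97M-V/def2-TZVP//B3LYP-D3(BJ)/def2-SVP in the gas phase, came out 0.8 kcal/mol too large, which counts as a hit.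

The bond orders are of Wiberg's kind, in the IAO basis and the charges are IAO charges, at B3LYP-D3(BJ)/def2-SVP. At each transition state the reacting atoms form a ring of five atoms. Going to the saddle points, the optimised geometry has 2.26 Å for C8-C1 and 1.99 Å for O3-C5 at the transition state of the substituted carbon at carbon path. At the transition state of the substituted carbon at carbon path, O3-C5 and C8-C1 are about equally far along. Its counterpart has 2.15 Å for C8-C5 and 2.10 Å for O3-C1 at the transition state of the substituted carbon at oxygen path. The transition state is early in both paths.

With both geometries in view, the energies can be set side by side: the barrier in electronic energy above the separated molecules at ωB97M-V/def2-TZVP//B3LYP-D3(BJ)/def2-SVP in the gas phase of the substituted carbon at carbon path lies 1.2 kcal/mol above that of the substituted carbon at oxygen path. The substituted carbon at oxygen path is favoured over the substituted carbon at carbon path, of the paths computed.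

What separates the two saddle points in their charges? At the nitrone carbon, the charge on C8 at the transition state of the substituted carbon at oxygen path, -0.02 e, and that at the transition state of the substituted carbon at carbon path, -0.04 e, are about the same. At the nitrone oxygen, the charge on O3 at the transition state of the substituted carbon at oxygen path, -0.44 e, is more negative than that at the transition state of the substituted carbon at carbon path, -0.41 e. For the two alkyne carbons the calculation assigns a charge of -0.13 e on C1 at the transition state of the substituted carbon at carbon path and a charge of -0.12 e on C5. The other saddle point carries a charge of -0.25 e on C5 at the transition state of the substituted carbon at oxygen path and a charge of 0.01 e on C1.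

Turning to the far ends of the paths, the reaction energy in electronic energy between the separate, relaxed molecules of the two sides at ωB97M-V/def2-TZVP//B3LYP-D3(BJ)/def2-SVP in the gas phase on the substituted carbon at oxygen path, -49.6 kcal/mol, and that on the substituted carbon at carbon path, -49.9 kcal/mol, are about the same. Finally, the barrier in electronic energy above the separated molecules at B3LYP-D3(BJ)/def2-SVP in the gas phase on the substituted carbon at oxygen path, 7.7 kcal/mol, and that on the substituted carbon at carbon path, 7.4 kcal/mol, are about the same.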